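`C[N-:9][N+:3]#[C:5]C(F)(F)F.C/[CH:6]=[CH:1]/C>>C[N:9]1[N:3]=[C:5](C(F)(F)F)[C@@H:6](C)[C@@H:1]1C`

`C[N-:9][N+:3]#[C:5]C(F)(F)F.C/[CH:6]=[CH:1]/[N+](=O)[O-]>>C[N:9]1[N:3]=[C:5](C(F)(F)F)[C@@H:6](C)[C@@H:1]1[N+](=O)[O-]`

The two reactions drawn here belong to one class: read from left to right, each is a 1,3-dipolar cycloaddition of a nitrile imine to an alkene.

One group separates the two drawings: C1 of the alkene carries a methyl group in the methyl member and a nitro group in the nitro member. The nitrile imine is the same molecule in both, a chain of C5, N3 and N9 with a trifluoromethyl group on C5 and a methyl group on N9. It is drawn with a triple bond between C5 and N3, a positive charge on N3 and a negative charge on N9. The alkene is drawn trans in both members, with C6 and C1 as its double-bonded carbons and a methyl group on C6. In both reactions two new bonds form, C5-C6 and N9-C1, and C6-C1 drops to a single bond. As drawn, no bond breaks. The changed group sits directly on a reacting atom: C1 is the carbon bonded to N9 in the product. Each product is a ring of five atoms, N9, N3, C5, C6 and C1, with a double bond between N3 and C5 and no charge on N3 or N9. The ring of the methyl member has methyl groups on C6 and C1; that of the nitro member has a methyl group on C6 and a nitro group on C1.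

Which barrier is the lower is said only for gaps over 1.0 kcal/mol; the geometries come from B3LYP-D3(BJ)/def2-SVP for both levels; every barrier below is an electronic energy in the gas phase; both members' barriers are counted from the separated molecules. The methyl member's barrier stands at 9.0 kcal/mol and the nitro member's at 2.4 kcal/mol at M06-2X/def2-TZVP; the gap is 6.6 kcal/mol, and the lower barrier is the nitro member's. At ωB97M-V/def2-TZVP, the methyl member has a barrier of 7.3 kcal/mol and the nitro member one of 2.1 kcal/mol; the gap is 5.2 kcal/mol, and the lower barrier is the nitro member's. From M06-2X/def2-TZVP to ωB97M-V/def2-TZVP the methyl member's barrier moves by -1.7 kcal/mol and the nitro member's by -0.3 kcal/mol; the gap, the nitro member's barrier less the methyl member's, goes from -6.6 kcal/mol to -5.2 kcal/mol: a move of 1.4 kcal/mol. Over 115 counted pairs, made of 134 reactions of this class, the median size of a barrier's move is 1.4 kcal/mol, that of a gap's move 0.2 kcal/mol; 0.4 kcal/mol or less holds for eight of ten gaps; where the gap is called at M06-2X/def2-TZVP, in 83 pairs, the order holds at ωB97M-V/def2-TZVP in 81, turns in none and is too close to call in 2; this pair is among those counted. With a further pair of the class in view, the gap at M06-2X/def2-TZVP carries over to ωB97M-V/def2-TZVP as it is, within 0.4 kcal/mol in eight cases of ten; against a gap's 0.2 kcal/mol, a barrier's own median move is 1.4 kcal/mol: twice as much or more; none of these numbers says how accurate either level is. This pair's gap moves by 1.4 kcal/mol, beyond the 0.4 kcal/mol that eight of ten keep; the pair's order holds: the nitro member has the lower barrier at M06-2X/def2-TZVP and at ωB97M-V/def2-TZVP.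

How often such an estimate holds was counted on some computed cases of the class; for further cases it may hold less often.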